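How long are the four bonds to the two moving hydrogens at the transition state of this step? Here is the step as drawn: `CCCC[N@@H+:9]([C@H]1C=C(CO)[C@@H](O)[C@@H](O)[C@@H]1O)[C@:3](C)(Oc1ccccc1)[O-:10].c1cc[nH:7][c:6](=[O:8])c1>>C1([C@H]([C@H]([C@@H]([C@@H]([N:9](CCCC)[C@@:3](Oc2ccccc2)(C)[OH:10])C=1)O)O)O)CO.[n:7]1cccc[c:6]1[OH:8]`

In kind, the step is a proton relay through 2-pyridone that turns a zwitterionic tetrahedral adduct into the neutral form.

What do you see on the left? In the substrate, N9 carries a positive charge and bears H9, a butyl chain and a carbon ring with hydroxyl groups. Its neighbour C3 bears the negatively charged O10, a methyl group and a phenoxy group. In the pyridone, H7 sits on N7, and O8 is double-bonded to C6.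

Which bonds must change? Two form, O10-H7 and H9-O8, and two break, N9-H9 and N7-H7. H9 leaves N9 for O8, and H7 leaves N7 for O10. On the product side, O8 bears the former H9 and N7 bears no hydrogen, while O10 is a hydroxyl oxygen on C3 and N9 carries no charge.

Now ask yourself: where do the two hydrogens sit at the saddle point? And what of the bonds around them, C3-O10, N9-C3 and O8-C6? One word on the scale you will need: the bond orders are Wiberg's, from GFN2-xTB.

Take the bonds that break. The reactant has N9-H9 at 1.04 Å at the reactant end of the path and an N7-H7 distance of 1.04 Å at the path's start. At the saddle point, N7-H7 at the saddle, 1.37 Å, is longer than N9-H9, 1.09 Å. And the bonds that form? There, H9-O8 in the transition state, 1.55 Å, is longer than O10-H7, 1.14 Å. For comparison, the product has an O10-H7 distance of 0.99 Å at the path's product end and an H9-O8 distance of 0.99 Å in the path's last minimum.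

What do the bond orders say? The saddle point has a bond order of 0.53 for O10-H7 at the saddle and a bond order of 0.16 for H9-O8. The two bonds that break show a bond order of 0.72 for N9-H9 and a bond order of 0.34 for N7-H7. Around them, the heavy atoms carry a bond order of 1.13 for C3-O10, a bond order of 0.82 for N9-C3 and a bond order of 1.40 for O8-C6.

So how high does the barrier lie? Let us turn to energies: values are gas-phase free energy (low modes treated after Grimme, 1 atm and 298 K), measured from the path's first minimum, unless noted; at the start of the path the molecules lie together as a single complex. The source of the energies and geometries is OrbMol v2, which is a neural network potential. For this proton relay, the calculation finds a 3.4 kcal/mol barrier. The path started from one initial conformer.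

And where does the step finish? The products come out with a reaction energy of -1.3 kcal/mol, from one end of the path to the other, the products staying together as one complex. The potential was built to copy ωB97M-V with def2-TZVPD. To agree with DFT on like steps, the energy of the saddle point was lowered by three tenths of a kcal/mol.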